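How high is the barrier when an indole swings past a pyrrole through their common plane? A pair of drawings poses the question. Behind the geometries and energies stands the neural network potential OrbMol v2. Case A, `c1[nH]c2cc(c(c[c:3]2[c:7]1-[c:8]1c[nH][cH:2][c:1]1-[c:5]1[cH:4][nH]c2cc(Cl)c(Cl)c[c:9]12)Cl)Cl`, is a pyrrole with an indole on each of the neighbouring carbons C1 and C8, and both indoles carry chlorine atoms on their benzene rings. Case B, `OC(=O)c1[nH][c:16](C(OC)=[O:10])[c:13]([c:18]1-[c:12]1c[nH]c2c1cccc2)-[c:11]1[cH:14][nH]c2[c:17]1cccc2`, has the same core, with indoles on C13 and C18, but its indoles are free of chlorine, and the pyrrole carbons flanking the nitrogen carry a methyl ester at C16 and a carboxylic acid. Each shows the passage of two joined aromatic rings through one plane. In both drawings the axis runs from a pyrrole carbon to the indole carbon beside the ring fusion, C1-C5 in case A and C13-C11 in case B. The indole side of the axis reads alike in the pair, and the pyrrole side differs, with an ester on C16 where C2 of case A has its ring hydrogen. The molecules differ in more than the groups next to the axis. The atoms at the moving part of case A come first. Around C1-C5 of case A, C2 bears a hydrogen, C8 bears an aryl ring, C4 bears a hydrogen and C9 belongs to a fused ring. Going through the plane brings C8 of case A past C4 and C2 past C9. A turn about C7-C8 of case A comes with the motion. The angle between the two ring planes of case A moves from about 45° through 4° at the saddle point to about 40°. C3 is the ring-fusion carbon of the indole on C8, and H4 sits on C4. Where C8 of case A passes C4, C3···H4 closes to 2.52 Å in the transition state. The scale is gas-phase electronic energy, from the starting minimum. The turn requires a climb of 2.8 kcal/mol to the saddle point for case A. One starting conformer of each molecule was followed. The second minimum of case A sits 1.7 kcal/mol above the first. The potential was built to copy ωB97M-V in def2-TZVPD. In the second drawing C16 is bonded to C13, the pyrrole end of the axis, and its ester carries the carbonyl oxygen O10. Of the four atoms beside the axis of case B, C16 bears an acyl carbon, C18 bears an aryl ring, C17 belongs to a fused ring and C14 bears a hydrogen. Going through the plane brings C16 of case B past C14 and C18 past C17. The group joined through C18-C12 of case B turns as well. In the form it leaves the angle between the two ring planes of case B is about 45°, at the transition state 0°, in the form it reaches about 50°. H14 sits on C14 of the indole. At the saddle point, where C16 of case B meets C14, O10···H14 is down to 1.91 Å. The passage here demands a barrier of 10.7 kcal/mol for case B. Each molecule has one located transition state here, and others may exist. The end minus the start of case B comes to 0.7 kcal/mol, and the two count as level. From case A to case B the barrier goes up by 7.9 kcal/mol.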